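The question: how high is the barrier of the step below, and which numbers can carry that name?

The reaction as drawn is `c1cc([C@H]([C@H]2C[C@@H]3C[C@@H]3C2)[N:6]2CCCCC2)ccc1.[CH3:8][Br:7]>>c1ccccc1[C@H]([C@@H]1C[C@H]2C[C@H]2C1)[N+:6]1(CCCCC1)[CH3:8].[Br-:7]`. The substrate holds a six-membered saturated ring with one nitrogen in it. N6 is that nitrogen, and its remaining substituent is a carbon that bears one hydrogen, a phenyl ring and a bicyclic group. The bicyclic group is a five-membered ring fused to a three-membered ring. In the bromomethane, C8 bears three hydrogens and Br7. On the product side, N6 carries four carbon substituents and a formal positive charge, and Br7 stands alone as bromide with a formal negative charge. N6-C8 forms and C8-Br7 breaks.

The step is a halide displacement at carbon by a tertiary amine.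

How high does the saddle point of this step lie? Does that height change when another kind of energy is used? And from where is it counted?

Throughout, gas-phase electronic energy is meant, measured from the separate molecules, if nothing else is said. A neural network potential named OrbMol v2 yielded both energies and geometries. For the saddle point of this step, the calculation yields a barrier of 23.6 kcal/mol above the separate molecules, in electronic energy. The barrier comes from a single starting conformer.

The kind of energy comes next, and the calculation goes from electronic energy directly to free energy. The treatment of low modes after Grimme gives each vibration an entropy between that of a harmonic oscillator and that of a free rotor, closer to the rotor the softer the vibration, and leaves zero-point energy and enthalpy harmonic. In that free energy the saddle point has a barrier of 37.2 kcal/mol above the separate molecules, in free energy (1 atm, 298 K, low modes treated after Grimme). The barrier from the isolated molecules climbs by 13.6 kcal/mol when free energy is used instead of electronic energy.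

From where is the barrier counted? The two partners offer a second zero beside the separated molecules. The saddle point has a barrier of 31.1 kcal/mol above the partners' complex, in electronic energy. From the two partners' complex the electronic barrier is 7.5 kcal/mol higher than from the separate molecules. The free-energy counterpart is a barrier of 32.8 kcal/mol above the partners' complex, in free energy. The potential imitates ωB97M-V with def2-TZVPD.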